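Which bonds change in the step `C[C:3](C)=[S+:5][O-:6].COCC[C:1]#[CH:9]>>COCC[C:1]1=[CH:9][O:6][S:5][C:3]1(C)C`, how far have they come at the transition state, and how high is its barrier?

Begin with the frontier orbitals: partner A is `C[C:3](C)=[S+:5][O-:6]`, which bears C3, S5 and O6, and partner B is `[CH:9]#[C:1]CCOC`, which bears C1 and C9. Partner A has the HOMO of partner A at -6.4 eV at B3LYP-D3(BJ)/def2-SVP and the LUMO of partner A at -1.8 eV at B3LYP-D3(BJ)/def2-SVP. Partner B has the HOMO of partner B at -7.2 eV at B3LYP-D3(BJ)/def2-SVP and the LUMO of partner B at 1.1 eV at B3LYP-D3(BJ)/def2-SVP. Which pairing of filled and empty orbital lies closer in energy? The gap from the HOMO of partner B to the LUMO of partner A at B3LYP-D3(BJ)/def2-SVP, 5.4 eV, is smaller than the gap from the HOMO of partner A to the LUMO of partner B at B3LYP-D3(BJ)/def2-SVP, 7.5 eV.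

The step drawn here, read from left to right, is a 1,3-dipolar cycloaddition of a sulfine (a thiocarbonyl oxide) to an alkyne.

Now the structures. C3 carries two methyl groups and is double-bonded to S5, and S5 carries O6, with a formal plus charge on sulfur and a formal minus charge on oxygen. In partner B, C1 bears the methoxyethyl chain, C9 bears a hydrogen, and the two are joined by a triple bond. Two bonds form, C3-C1 and O6-C9, and C1, C9, O6, S5 and C3 close a ring of five atoms in the product. C3-S5 drops to a single bond. C1-C9, drawn triple in partner B, is drawn double in the product. Do the two new bonds grow in one stage, or does one of them run ahead of the other? And where on the path does the saddle point lie?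

By bond order is meant the Wiberg bond order in the IAO basis, by charge the IAO charge, at B3LYP-D3(BJ)/def2-SVP. In the optimised saddle structure the reacting atoms form a ring of five atoms, with 2.29 Å for C3-C1 and 2.07 Å for O6-C9 at the transition state. The product has a C3-C1 distance of 1.53 Å at the product end of the path and an O6-C9 distance of 1.36 Å. The new bonds show a C3-C1 bond order of 0.32 at the transition state and an O6-C9 bond order of 0.34. The old bonds show a C1-C9 bond order of 2.46, a C3-S5 bond order of 1.30 and an S5-O6 bond order of 1.13. How far along is that? The two forming bonds have made 31% of their change in bond order on average, and the saddle point is early. As for the sequence, along the path C3-C1 and O6-C9 change together, and along the path the bonds change in one stage.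

Which partner gives electrons at this point? The two partners carry a net charge of -0.02 e on partner A at the transition state and a net charge of 0.02 e on partner B at the transition state.

Now the energies. The setting, unless another is named: free energy (low modes after Grimme, 1 atm), ωB97M-V/def2-TZVP//B3LYP-D3(BJ)/def2-SVP, the gas phase, with a barrier measured from the separated molecules. How high is the step? The calculation gives a 40.2 kcal/mol barrier in free energy (low modes after Grimme, 1 atm) above the separated molecules at ωB97M-V/def2-TZVP//B3LYP-D3(BJ)/def2-SVP in the gas phase.

What does it cost, in electronic energy, to bend each partner into shape? The electronic distortion energy of partner A at B3LYP-D3(BJ)/def2-SVP in the gas phase, 15.8 kcal/mol, is larger than that of partner B, 11.0 kcal/mol. Once bent, the two partners meet with an electronic interaction energy of -11.2 kcal/mol between the two distorted partners at the transition state at B3LYP-D3(BJ)/def2-SVP in the gas phase.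

Where does the step end? It ends with a reaction energy that comes to -26.7 kcal/mol in free energy (low modes after Grimme, 1 atm) between the separate, relaxed molecules of the two sides at ωB97M-V/def2-TZVP//B3LYP-D3(BJ)/def2-SVP in the gas phase.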